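A: On seeing `CO[C@@H:5]1[C:7](=O)[CH:4]=[C:9]1C(F)F>>CO/[CH:5]=[C:9](\C(F)F)[CH:4]=[C:7]=O`, the forecaster thought of the methoxy group on C5.

B: Before we get to that group, what is drawn around that carbon?

A: C5 is the saturated carbon of a four-membered ring. It is bonded to C7, the carbonyl carbon, and to C9, which bears the difluoromethyl group. C4 completes the ring, joined to C7 and double-bonded to C9.

B: And on the right-hand side?

A: The ring is gone. C5 still carries the methoxy group and now has a double bond to C9, while C7 keeps its oxygen and has a double bond to C4.

B: Name the step, then.

A: As drawn, from left to right, this step is an electrocyclic ring opening of a cyclobutenone to a vinylketene.

B: Which bonds are involved?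

A: C7-C5 breaks. C7-C4 rises to a double bond. C9-C5 rises to a double bond as well. C4-C9 drops to a single bond.

B: What did the forecaster want from the methoxy group?

A: It reasoned that the group should feed electron density into the developing array as the ring bond loosens. It expected this to stabilise the transition state and to lower the barrier somewhat.

B: What did it make of the difluoromethyl group?

A: The forecaster judged that group mildly withdrawing and expected only a small effect on the barrier.

B: And the carbonyl?

A: The forecaster thought its pi system would pass into the ketene at small electronic cost.

B: Did all that lead to a figure for the barrier?

A: Yes. The forecaster arrived at a barrier somewhat below what an unsubstituted ring of this class should need.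

B: What would the saddle point look like?

A: The forecaster pictured the ring bond stretched past a normal single bond. It expected the ring to be twisted already and the new conjugation to be only partly formed. It concluded that the transition state should sit centrally along the path.

B: Now the calculation. Is there a genuine saddle point?

A: Yes, the structure has a single imaginary frequency of 606i cm-1.

B: How far does C7-C5 stretch?

A: The optimised structures have a C7-C5 distance of 1.58 Å at the reactant end of the path and a C7-C5 distance of 2.06 Å at the transition state. The forecast of 2.10 Å for C7-C5 came out 0.04 Å too long, which counts as a hit.

B: Then the energy of reaching that point.

A: One convention goes in front: the level is ωB97M-V/def2-TZVP//B3LYP-D3(BJ)/def2-SVP in the gas phase and the energies are given in enthalpy, unless something else is named; a barrier is counted from the minimum at the reactant end of the path. The climb comes out as a 22.3 kcal/mol barrier in enthalpy above the minimum at the reactant end of the path at ωB97M-V/def2-TZVP//B3LYP-D3(BJ)/def2-SVP in the gas phase. The blind forecast of 26.0 kcal/mol for the barrier in enthalpy above the minimum at the reactant end of the path at ωB97M-V/def2-TZVP//B3LYP-D3(BJ)/def2-SVP in the gas phase came out 3.7 kcal/mol too high.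

B: And the far end of the path?

A: Across the whole step the calculation gives a -6.9 kcal/mol reaction energy in enthalpy between the minima at the two ends of the path at ωB97M-V/def2-TZVP//B3LYP-D3(BJ)/def2-SVP in the gas phase.

B: That leaves the look of the saddle point.

A: One definition for that: by bond order is meant the Wiberg bond order in the IAO basis, by charge the IAO charge, at B3LYP-D3(BJ)/def2-SVP.

B: How far have the four bonds come, then?

A: The ring bond stands as C7-C5 with a bond order of 0.43 at the transition state, beside C7-C4 with a bond order of 1.31. The remaining pair shows C9-C5 with a bond order of 1.25 and C4-C9 with a bond order of 1.43. C7-C5 has covered 54% of the way to its product bond order.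

B: Is there any break in the path?

A: Along the path the bonds change in one stage.

B: And where on the path does the saddle point sit?

A: The blind forecast that the transition state would be central holds: the transition state is central.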